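The bonds to be made in `CC[CH:2]=[N+:5]=[N-:3].C/[N:1]=[CH:7]/CC(F)F>>CC[C@@H:2]1[N:5]=[N:3][N:1](C)[C@H:7]1CC(F)F` are C2-C7 and N3-N1. C2-N5 drops to a single bond, and C7-N1 drops to a single bond. The product holds a ring of five atoms, C2, N5, N3, N1 and C7, with the ethyl group on C2, the methyl group on N1 and the difluoroethyl group on C7. As drawn, from left to right, this step is a 1,3-dipolar cycloaddition of a diazo compound to an imine. How high does this step stand above its starting molecules, and does that height remain one number when the kind of energy or the method changes?

What follows is electronic energy at ωB97M-V/def2-TZVP on geometries from B3LYP-D3(BJ)/def2-SVP in the gas phase, with each barrier counted from the separated molecules, wherever nothing else is named. The calculation finds a barrier of 14.5 kcal/mol above the separated molecules, in electronic energy at ωB97M-V/def2-TZVP//B3LYP-D3(BJ)/def2-SVP in the gas phase. Further kinds of energy can be built on the same saddle point. Zero-point energy is the first term to enter, giving a barrier of 16.2 kcal/mol above the separated molecules, in electronic energy with zero-point energy at ωB97M-V/def2-TZVP//B3LYP-D3(BJ)/def2-SVP in the gas phase. Enthalpy comes next, with a barrier of 15.4 kcal/mol above the separated molecules, in enthalpy at ωB97M-V/def2-TZVP//B3LYP-D3(BJ)/def2-SVP in the gas phase. The free energy of activation is the difference in Gibbs free energy between the saddle point and the separated molecules, the quantity that enters a rate constant. The harmonic form of it comes to a barrier of 30.1 kcal/mol above the separated molecules, in free energy (harmonic, 1 atm) at ωB97M-V/def2-TZVP//B3LYP-D3(BJ)/def2-SVP in the gas phase. The treatment of low modes is the next choice, and it leads to a barrier of 30.2 kcal/mol above the separated molecules, in free energy (low modes after Grimme, 1 atm) at ωB97M-V/def2-TZVP//B3LYP-D3(BJ)/def2-SVP in the gas phase. The standard state is the last choice on this ladder, and the harmonic treatment then stands at a barrier of 28.2 kcal/mol above the separated molecules, in free energy (harmonic, 1 M) at ωB97M-V/def2-TZVP//B3LYP-D3(BJ)/def2-SVP in the gas phase. With both choices made, the step has a barrier of 28.3 kcal/mol above the separated molecules, in free energy (low modes after Grimme, 1 M) at ωB97M-V/def2-TZVP//B3LYP-D3(BJ)/def2-SVP in the gas phase.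

The same geometries now come up once more. On the geometries optimised at B3LYP-D3(BJ)/def2-SVP, the saddle point's and those of the minima on both sides, the barrier in electronic energy above the separated molecules in the gas phase comes to 10.8 kcal/mol at B3LYP-D3(BJ)/def2-SVP, 14.2 kcal/mol at ωB97X-D/6-311+G(d,p), 16.7 kcal/mol at ωB97X-D/def2-TZVP and 14.5 kcal/mol at ωB97M-V/def2-TZVP. Going from B3LYP-D3(BJ)/def2-SVP to ωB97X-D/6-311+G(d,p)//B3LYP-D3(BJ)/def2-SVP, in electronic energy in the gas phase, raises the barrier, counted from the separated molecules, by 3.4 kcal/mol. Likewise, going from B3LYP-D3(BJ)/def2-SVP to ωB97X-D/def2-TZVP//B3LYP-D3(BJ)/def2-SVP, in electronic energy in the gas phase, raises the barrier, counted from the separated molecules, by 5.9 kcal/mol.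

Where does the step lead? The path ends with a -22.9 kcal/mol reaction energy between the minima at the two ends of the path, in electronic energy at B3LYP-D3(BJ)/def2-SVP in the gas phase. The calculation also gives a -26.9 kcal/mol reaction energy between the minima at the two ends of the path, in electronic energy at ωB97M-V/def2-TZVP//B3LYP-D3(BJ)/def2-SVP in the gas phase.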